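Start with what sits on the reacting atoms as drawn. In `[CH:6]#[N+:3][S-:5]` the end carbon C6 carries one hydrogen and is bonded to N3, and N3 is bonded to S5. In `C[C:2](C)=[CH:9]c1ccc(Cl)cc1` C2 carries two methyl groups, while C9 carries one hydrogen and a benzene ring with a chlorine on it. Here is the step: `[CH:6]#[N+:3][S-:5].C[C:2](C)=[CH:9]c1ccc(Cl)cc1>>C[C:2]1(C)[CH:6]=[N:3][S:5][C@H:9]1c1ccc(Cl)cc1`. Which bonds change? Two bonds form, C6-C2 and S5-C9, while C2-C9 drops to a single bond and C6-N3 drops to a double bond. The product holds a five-membered ring of carbon, nitrogen and sulfur atoms.

As drawn, from left to right, this step is a 1,3-dipolar cycloaddition of a nitrile sulfide to an alkene.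

What would you expect from these structures alone? The forecaster reasoned that the two methyl groups on C2 would raise the barrier. It reasoned that a trisubstituted alkene should also react less readily than a monosubstituted one. It expected a reactive dipole of high energy to keep the barrier in check. For the energy of reaction, the forecaster reasoned that two new bonds would replace a weak carbon-carbon pi bond and part of the pi bonding of the dipole. It expected the unstable nitrile sulfide to release energy on closing the ring, and it expected the lost conjugation of the aryl ring to trim that slightly.

So how high is the climb? First fix the convention: barriers are counted from the separated molecules; unless something else is named they are given in electronic energy, in the gas phase, at ωB97M-V/def2-TZVP//B3LYP-D3(BJ)/def2-SVP. The calculation gives a barrier of 12.0 kcal/mol in electronic energy above the separated molecules at ωB97M-V/def2-TZVP//B3LYP-D3(BJ)/def2-SVP in the gas phase. The blind forecast of 15.5 kcal/mol for the barrier in electronic energy above the separated molecules at ωB97M-V/def2-TZVP//B3LYP-D3(BJ)/def2-SVP in the gas phase came out 3.5 kcal/mol too high.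

Now walk through the kinds of energy. Next comes a barrier of 13.1 kcal/mol in electronic energy with zero-point energy above the separated molecules at ωB97M-V/def2-TZVP//B3LYP-D3(BJ)/def2-SVP in the gas phase.

The enthalpy of activation is the heat taken up in going from the reactants to the saddle point at constant pressure, with vibrational and thermal energy counted in. For this step you find a barrier of 12.4 kcal/mol in enthalpy above the separated molecules at ωB97M-V/def2-TZVP//B3LYP-D3(BJ)/def2-SVP in the gas phase. Going from electronic energy to enthalpy at B3LYP-D3(BJ)/def2-SVP in the gas phase moves the barrier, counted from the separated molecules, by 0.4 kcal/mol, which counts as about the same.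

What about free energy? Here you meet a barrier of 24.2 kcal/mol in free energy (harmonic, 1 atm) above the separated molecules at ωB97M-V/def2-TZVP//B3LYP-D3(BJ)/def2-SVP in the gas phase. Going from electronic energy to free energy (harmonic, 1 atm) at B3LYP-D3(BJ)/def2-SVP in the gas phase raises the barrier, counted from the separated molecules, by 12.2 kcal/mol. Change the treatment of the low modes and you have a barrier of 24.8 kcal/mol in free energy (low modes after Grimme, 1 atm) above the separated molecules at ωB97M-V/def2-TZVP//B3LYP-D3(BJ)/def2-SVP in the gas phase. Change the standard state and you read a barrier of 22.3 kcal/mol in free energy (harmonic, 1 M) above the separated molecules at ωB97M-V/def2-TZVP//B3LYP-D3(BJ)/def2-SVP in the gas phase. Make both changes and there stands a barrier of 22.9 kcal/mol in free energy (low modes after Grimme, 1 M) above the separated molecules at ωB97M-V/def2-TZVP//B3LYP-D3(BJ)/def2-SVP in the gas phase.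

Where does the step lead? The path ends with a reaction energy of -35.6 kcal/mol in electronic energy between the minima at the two ends of the path at B3LYP-D3(BJ)/def2-SVP in the gas phase. The same path has a reaction energy of -45.4 kcal/mol in electronic energy between the minima at the two ends of the path at ωB97M-V/def2-TZVP//B3LYP-D3(BJ)/def2-SVP in the gas phase. The two sides show a reaction energy of -51.3 kcal/mol in electronic energy between the separate, relaxed molecules of the two sides at ωB97M-V/def2-TZVP//B3LYP-D3(BJ)/def2-SVP in the gas phase. The blind forecast of -49.0 kcal/mol for the reaction energy in electronic energy between the separate, relaxed molecules of the two sides at ωB97M-V/def2-TZVP//B3LYP-D3(BJ)/def2-SVP in the gas phase came out 2.3 kcal/mol too high.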